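Which bonds change in `C[C:6]([CH3:1])=[C:3](C)[N-:9][N+:2]#[C:4]c1ccc(Br)cc1>>C[C:6](=[CH2:1])/[C:3](C)=[N:9]\[N:2]=[CH:4]\c1ccc(Br)cc1`, and where does the barrier of this step stand in its class?

H1-C4 has to be made and H1-C1 has to be broken. As drawn, from left to right, this step is a [1,6] shift of hydrogen from a methyl group, cis to the dipole on the far carbon of the vinyl group, to the nitrile carbon of an N-vinyl nitrile imine, giving an azine. This shift is one of two rival steps of this nitrile imine, and this calculation does not show it to beat the other, ring closure to a 4H-pyrazole.

The reactant `C[C:6]([CH3:1])=[C:3](C)[N-:9][N+:2]#[C:4]c1ccc(Br)cc1` is a neutral molecule with two formal charges: N2 carries the positive one and N9 the negative one. C4 is joined to N2 by a triple bond as drawn, carries a para-bromophenyl group and has no hydrogen on it. N9 is joined to C3, which bears a methyl group and is double-bonded to C6. C6 carries two methyl groups, and C1 is the carbon of the one that holds H1. In the step, H1 passes from C1 to C4, the two ends of the six-atom chain C1, C6, C3, N9, N2, C4. C1-C6 rises to a double bond, which turns that methyl group into a methylene end. C6-C3 drops to a single bond and C3-N9 rises to a double bond. N2-C4, a triple bond in the reactant, is a double bond in the product. The product `[CH2:1]=[C:6](C)/[C:3](C)=[N:9]\[N:2]=[CH:4]\c1ccc(Br)cc1` has no formal charges, and C4 carries the former H1 beside the para-bromophenyl group.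

Barriers are heights above the reactant at its lowest located minimum; every barrier here is an electronic energy at B3LYP-D3(BJ)/def2-SVP; the geometries are those optimised in the gas phase, and a solvent model enters by single-point energies on them. In the gas phase this step's barrier is 22.7 kcal/mol; in a conductor-like polarizable continuum model of acetonitrile it is 22.4 kcal/mol: a change of -0.3 kcal/mol. In the class as counted, 99 steps, the shift of the barrier has -0.7 kcal/mol as its median and -1.1 kcal/mol to -0.3 kcal/mol as the span of eight in ten; this step, itself counted, lies at the upper edge of that span. As for a further step of this class, the barrier in the conductor-like model of acetonitrile is estimated as the one in the gas phase less 0.7 kcal/mol; that estimate has a margin of 0.4 kcal/mol (so far does the span reach from its median); that margin is on the change of medium alone; at 0.4 kcal/mol the margin is over half of the median's 0.7 kcal/mol: the rule says which way the barrier shifts rather than how far. For the step at hand, 22.7 kcal/mol less 0.7 kcal/mol gives 22.0 kcal/mol; in the conductor-like model of acetonitrile the calculation finds 22.4 kcal/mol, so that 0.4 kcal/mol lies between the two, inside the margin; without the 0.7 kcal/mol of the rule the gap is 0.3 kcal/mol, the smaller of the two: here the 0.7 kcal/mol takes the estimate further off.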